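What happens to this thiosulfinate, and how high is the barrier of the step: `CC(C)(C)[CH2:8][S:7][S@@:6](C)=[O:9]>>C[S:6][OH:9].CC(C)(C)[CH:8]=[S:7]`?

Three bonds have to be made or broken: H8-O9 forms, H8-C8 breaks and S7-S6 breaks. The step drawn here, read from left to right, is a syn elimination of a thiosulfinate over five centres, giving a thiocarbonyl compound and a sulfenic acid. In the reactant `C[S@@:6](=[O:9])[S:7][CH2:8]C(C)(C)C`, S6 is a stereocentre: it carries a methyl group, a double bond to O9 and a single bond to S7. S7 links S6 to C8, a methylene carbon that bears H8, a second hydrogen and a tert-butyl group. At the saddle point, H8, C8, S7, S6 and O9 form a ring of five atoms. In the product `CC(C)(C)[CH:8]=[S:7]`, C8-S7 rises to a double bond; C8 now bears one hydrogen, and S7 is a terminal atom bonded to C8 alone. In the product `C[S:6][OH:9]`, S6-O9 drops to a single bond, and O9 now bears the former H8.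

The two barriers are taken from the reactant at its lowest located minimum; one level serves throughout, B3LYP-D3(BJ)/def2-SVP, for geometries and harmonic frequencies too; free energies are for an ideal gas at 1 atm, 298.15 K; in this class one molecule passes through the saddle point. A free energy of activation holds more than the electronic barrier: the changes in zero-point energy and thermal enthalpy, and the entropy change times minus the temperature. -2.9 kcal/mol: that is the correction of this step, whose barrier is 16.5 kcal/mol in electronic energy and 13.6 kcal/mol in free energy. In the 32 steps counted for this class the median correction is -3.3 kcal/mol, four in five from -3.8 kcal/mol to -2.8 kcal/mol; this step's correction lies inside that range. A margin of 0.5 kcal/mol around the electronic barrier less 3.3 kcal/mol took in at least four in five of these steps: keep it for a further step. Here: 16.5 kcal/mol less 3.3 kcal/mol leaves 13.2 kcal/mol, against 13.6 kcal/mol computed: 0.4 kcal/mol apart, inside the margin. Oxidised sulfur needs a larger basis than def2-SVP. This step's electronic barrier is better taken from ωB97M-V/def2-TZVP, which on the same geometries gives 27.3 kcal/mol.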